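The first drawing, case A, is `[N:6]1([C:2]([NH:1]c2[nH]c3c(n2)c(-c2cn(nc2)C)ccc3OC)=[O:4])[CH2:3]C[C@@]2(CCCOC2)[CH2:5]1`. Starting at its methoxy group, the path enters a benzene ring that also bears a methylpyrazole ring and is fused to an imidazole ring. The imidazole carbon lying between both ring nitrogens holds N1, which carries a hydrogen and is bonded to the carbonyl carbon C2. That carbon bears O4 and is bonded to N6, a member of a five-membered ring whose carbons C3 and C5 flank the nitrogen, and a spiro carbon in this ring joins a six-membered ring containing one oxygen. OrbMol v2 (a neural network potential) supplied both energies and geometries. The second drawing, case B, is `C(C)C(N[C@@H](C)c1ccc(cc1)N[C:9]([N:8]1[CH2:10]C([CH2:11]1)c1ccc(nc1)N)=[O:7])=O`. Starting at its propanamide end, the amide nitrogen leads to a carbon bearing a methyl group, then to a benzene ring, at whose opposite position a nitrogen with one hydrogen is bonded to the carbonyl carbon C9. That carbon bears O7 and is bonded to N8, a member of a four-membered ring with C10 and C11 on the nitrogen, and the ring carbon opposite N8 carries an aminopyridine. The step, each time, is a rotation around the bond from carbon to nitrogen of a urea. Alike in both drawings are a carbonyl group, a nitrogen with one hydrogen on one side of it, and a ring nitrogen on the other. They differ in the ring around the turning nitrogen, five-membered in case A and four-membered in case B, and in the outer nitrogen's partner, an imidazole carbon against a benzene carbon. Each molecule has one computed saddle point here, and others may exist. Case A comes first, and within its ring C5 is bonded to the spiro carbon while C3 is bonded to a methylene group. The side of O4 of case A is held by C5 at the outset and by C3 at the finish. The torsion angle O4-C2-N6-C3 of case A reads 58° at the top, against about 180° at the outset and about 5° at the finish. At the top the torsion O4-C2-N6-C5 of case A comes to -58°; it is about -5° at the outset and about 180° at the finish. At the top both groups on N6 of case A lean toward O4, one on each face of the carbonyl plane. C2-N6 of case A moves from 1.35 Å through 1.43 Å at the top to 1.35 Å. The total of the bond angles around N6 of case A is 360° at the outset, about 330° at the top and 360° at the finish. C2-O4 of case A moves from 1.23 Å through 1.22 Å at the top to 1.23 Å. C2-N1 of case A reads 1.36 Å at the top, against 1.38 Å at the outset and 1.38 Å at the finish. Gas-phase electronic energy is meant, measured from the starting minimum. This passage requires a barrier of 11.2 kcal/mol for case A. One starting conformer of each molecule was followed. The end minus the start of case A is 0.7 kcal/mol, too little to call one the lower. The potential aims to copy ωB97M-V/def2-TZVPD. The side of O7 of case B is held by C11 at the outset and by C10 at the finish. C9-N8 of case B moves from 1.38 Å through 1.44 Å at the top to 1.38 Å. The same kind of turn here takes a climb of 5.9 kcal/mol to the saddle point for case B. End minus start of case B is 0.1 kcal/mol, too little to call one the lower. Case B passes over a barrier 5.3 kcal/mol lower than that of case A. Beside that figure stand the two rings on the turning nitrogens and the two outer partners read from the drawings. The molecules differ in more than the groups next to the axis.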